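`[N-:7]=[N+:3]=[O:4].COC(=O)C[C:5]#[CH:8]>>COC(=O)C[c:5]1[n:7][n:3][o:4][cH:8]1`

`[N-:7]=[N+:3]=[O:4].c1cc([C:5]#[CH:8])ccn1>>c1cc(-[c:5]2[n:7][n:3][o:4][cH:8]2)ccn1`

The pair shown is made of two reactions of a single class: each time, from left to right as drawn, a 1,3-dipolar cycloaddition of nitrous oxide to an alkyne.

The single change is the group on C5. The (methoxycarbonyl)methyl member has a methylene carbon there, and that carbon bears the methyl ester group; the 4-pyridyl member has a six-membered ring with one ring nitrogen, joined to C5 through the ring carbon opposite that nitrogen. The left-hand side of each reaction holds two molecules: nitrous oxide, the open chain N7-N3-O4 with a formal minus charge on N7 and a formal plus charge on N3, and a terminal alkyne, with C5 triple-bonded to C8 and a hydrogen on C8. The right-hand side holds one molecule, with a five-membered ring that runs C5, N7, N3, O4, C8 and back to C5, and it carries no formal charges. Two bonds are new on the right in both members: O4-C8 and N7-C5. None is gone: O4-N3, N3-N7 and C8-C5 stand as ring bonds on the right. The varied group sits directly on C5 on both sides, so it is on an atom that takes a new bond. On the right, C5 lies between N7 and C8, and the new bond O4-C8 is at the neighbouring atom C8.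

Reactants and products keep the structures optimised at B3LYP-D3(BJ)/def2-SVP, where their harmonic frequencies are computed as well; one definition serves both members: right-hand side less left-hand side, taken between the separate, relaxed molecules of the two sides; the level B3LYP-D3(BJ)/def2-SVP and the gas phase are common to the four reaction energies; two reaction energies within 1.0 kcal/mol of each other are too close to call; otherwise the more negative one is named as the lower; free energy is meant at 298.15 K, with each molecule as an ideal gas at 1 atm; both reactions join two molecules into one; the entropy lost with the free motion of two molecules enters only the free energy, with a plus sign. The (methoxycarbonyl)methyl member's reaction energy in electronic energy amounts to -47.5 kcal/mol, the 4-pyridyl member's to -44.7 kcal/mol; the two differ by 2.8 kcal/mol, with the (methoxycarbonyl)methyl member the lower. In free energy, -32.5 kcal/mol is computed as the reaction energy of the (methoxycarbonyl)methyl member, -30.3 kcal/mol as that of the 4-pyridyl member: a difference of 2.2 kcal/mol, and the (methoxycarbonyl)methyl member lies lower. Run the 4-pyridyl member's reaction forwards and the (methoxycarbonyl)methyl member's backwards, on paper: the energy of that exchange is the 4-pyridyl member's reaction energy less the (methoxycarbonyl)methyl member's. The shifts from electronic energy to free energy are +15.0 kcal/mol (the (methoxycarbonyl)methyl member) and +14.4 kcal/mol (the 4-pyridyl member); the difference was +2.8 kcal/mol and becomes +2.2 kcal/mol: a change of 0.6 kcal/mol. In this class, where 30 pairs of 31 reactions are counted, the median sizes are 14.7 kcal/mol for the shift of a reaction energy and 0.3 kcal/mol for the change of a difference; in eight pairs out of ten the change stays at 0.6 kcal/mol or less; for the 13 pairs that can be ranked in electronic energy, the ranking in free energy is the same in 12, reversed in none and too close to call in 1; this pair is one of the pairs counted for the class. In the case of one more pair from this class, no correction is applied: the difference in electronic energy is taken over in free energy, and eight times out of ten that misses by 0.6 kcal/mol or less; of the 13 ranked pairs the ranking survives in 12; a difference changes by 0.3 kcal/mol in the median, a reaction energy on its own shifts by 14.7 kcal/mol: at least twice as much; whether the harmonic treatment is right in itself, these counts do not say. In this pair the difference changes by 0.6 kcal/mol, within the rule's 0.6 kcal/mol; in electronic energy as in free energy, the lower reaction energy belongs to the (methoxycarbonyl)methyl member.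

How often such an estimate holds was counted on some computed cases of the class; for further cases it may hold less often.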